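Which groups sit at the reacting atoms of `[CH:5]#[N+:3][NH-:1].C1CC1[C:9]#[CH:2]>>C1CC1[c:9]1[cH:5][n:3][nH:1][cH:2]1`? The first molecule, `[CH:5]#[N+:3][NH-:1]`, is a chain of three heavy atoms: C5, N3 and N1. C5 carries one hydrogen, N1 carries one hydrogen and N3 carries none, so neither end of the chain bears a group other than hydrogen. As drawn, N3 has a positive formal charge and N1 a negative one. The second molecule, `C1CC1[C:9]#[CH:2]`, has C9 and C2 joined by a triple bond. C9 carries a cyclopropyl group, a ring of three carbons, and C2 carries one hydrogen.

The step drawn here, read from left to right, is a 1,3-dipolar cycloaddition of a nitrile imine to an alkyne.

Which atoms become bonded? Two bonds form. C5-C9 forms between the carbon end of the chain and the alkyne carbon that bears the cyclopropyl group. N1-C2 forms between the nitrogen end of the chain and the alkyne carbon that bears hydrogen.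

What becomes of the bonds already present? C5-N3, a triple bond as drawn, drops to a double bond. C9-C2, also a triple bond as drawn, drops to a double bond. N3-N1 is drawn as a single bond on both sides of the arrow. The three hydrogens stay on C5, N1 and C2, and the cyclopropyl group stays on C9.

What do the reacting atoms make at the saddle point? There, C5, C9, C2, N1 and N3 form a ring of five atoms.

What is new in the product, `C1CC1[c:9]1[cH:5][n:3][nH:1][cH:2]1`? It holds a new ring of five atoms, with two nitrogens side by side and three carbons. The cyclopropyl group stands on C9, the middle one of these carbons, and N3 and N1 carry no formal charge.

Counted from the separated molecules; in this class two molecules meet at the saddle point; all at B3LYP-D3(BJ)/def2-SVP, geometries and harmonic frequencies too, as ideal gases at 298.15 K and 1 atm each. From electronic to Gibbs free energy a barrier adds three changes: zero-point energy, thermal enthalpy, and entropy times minus the temperature. A correction of +11.7 kcal/mol leads from 8.0 kcal/mol in electronic energy to 19.7 kcal/mol in free energy. By itself the entropy term is +11.1 kcal/mol: two molecules that moved freely are one unit at the saddle point, and that motion is now vibration. Over 108 counted reactions of the class: a median of +12.3 kcal/mol, +11.3 kcal/mol to +13.9 kcal/mol for four in five; here it lies inside that range. For a further reaction of the class: its electronic barrier plus 12.3 kcal/mol, margin 1.6 kcal/mol: enough in at least four of five counted reactions. Here: 20.3 kcal/mol by the sum, 19.7 kcal/mol by the calculation: 0.6 kcal/mol apart, inside the margin.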